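I start with the two molecules as drawn. The first is `Br[C:3](=[CH2:5])[CH:9]=[O:6]`. C3 carries the bromine, a methylene end C5, and the aldehyde carbon C9 with its oxygen O6. The second is `CO[C:1](OC)=[CH2:7]`. C1 carries both methoxy groups, and C7 is a plain methylene end.

Now the bonds. C5-C1 forms and O6-C7 forms, so a ring closes. C3-C9 rises to a double bond. C5-C3 drops to a single bond, C9-O6 drops to a single bond, and C1-C7 drops to a single bond. The product is `COC1(OC)COC=C(Br)C1`, a six-membered ring with one oxygen in it.

What would one say without any number? The forecaster reasoned that the first molecule is electron-poor and the second very electron-rich. It reasoned that the reactive ends would naturally be C7 on one side and C5 on the other. The forecaster argued that the pairing asked for here joins them the other way round, so the two methoxy groups could not support a developing positive charge. The barrier was therefore expected to lie above that of the other regiochemistry. For the reaction energy, the forecaster reasoned that two pi bonds would be traded for two sigma bonds, and that lost conjugation in both partners should take something back.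

I need a convention before any energy: energies are given in electronic energy at ωB97M-V/def2-TZVP//B3LYP-D3(BJ)/def2-SVP in the gas phase, unless something else is named, and a barrier is counted from the separated molecules. For the saddle point the calculation gives a 35.9 kcal/mol barrier in electronic energy above the separated molecules at ωB97M-V/def2-TZVP//B3LYP-D3(BJ)/def2-SVP in the gas phase. The blind forecast of 24.0 kcal/mol for the barrier in electronic energy above the separated molecules at ωB97M-V/def2-TZVP//B3LYP-D3(BJ)/def2-SVP in the gas phase was 11.9 kcal/mol too low. Across the whole step I find a reaction energy of -30.2 kcal/mol in electronic energy between the separate, relaxed molecules of the two sides at ωB97M-V/def2-TZVP//B3LYP-D3(BJ)/def2-SVP in the gas phase. On that quantity, the blind forecast of -29.0 kcal/mol for the reaction energy in electronic energy between the separate, relaxed molecules of the two sides at ωB97M-V/def2-TZVP//B3LYP-D3(BJ)/def2-SVP in the gas phase was 1.2 kcal/mol too high, which counts as a hit.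

Now I change the kind of energy, one move at a time. Zero-point energy is the vibrational energy that a molecule keeps even in its lowest state. With it included I get a 37.4 kcal/mol barrier in electronic energy with zero-point energy above the separated molecules at ωB97M-V/def2-TZVP//B3LYP-D3(BJ)/def2-SVP in the gas phase. The enthalpy comes next, and going from electronic energy to enthalpy at B3LYP-D3(BJ)/def2-SVP in the gas phase moves the barrier, counted from the separated molecules, by 0.7 kcal/mol, which counts as about the same. Then the free energy: going from electronic energy to free energy (harmonic, 1 atm) at B3LYP-D3(BJ)/def2-SVP in the gas phase raises the barrier, counted from the separated molecules, by 15.8 kcal/mol. Treating the low modes differently leaves me with a 51.8 kcal/mol barrier in free energy (low modes after Grimme, 1 atm) above the separated molecules at ωB97M-V/def2-TZVP//B3LYP-D3(BJ)/def2-SVP in the gas phase. Changing the standard state yields a 49.9 kcal/mol barrier in free energy (low modes after Grimme, 1 M) above the separated molecules at ωB97M-V/def2-TZVP//B3LYP-D3(BJ)/def2-SVP in the gas phase.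

Last question: from where do I count? The two partners can form a complex, and from there the same saddle point has a 40.9 kcal/mol barrier in electronic energy above the complex of the two partners at ωB97M-V/def2-TZVP//B3LYP-D3(BJ)/def2-SVP in the gas phase.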